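Take the step as drawn, `CC(=O)C[c:2]1[n:6][n:1][n:9](C)[n:8]1>>CC(=O)C[C:2]#[N+:8][N-:9]C.[N:6]#[N:1]`, and start at the reacting atoms: C2 carries a methylene group joined to a ketone carbonyl, and N9 carries a methyl group. As drawn, from left to right, this step is a loss of dinitrogen from a 2-substituted tetrazole to a nitrile imine. What stands on the left? One molecule, `CC(=O)C[c:2]1[n:6][n:1][n:9](C)[n:8]1`, with a five-membered ring of C2, N6, N1, N9 and N8: one carbon and four nitrogens. And on the right? Two molecules. One is the nitrile imine `CC(=O)C[C:2]#[N+:8][N-:9]C`, an open chain in which the methylene group stands on C2, C2 is joined to N8, and N8 is joined to N9. The other is dinitrogen, `[N:6]#[N:1]`, made up of N6 and N1. Which bonds are gone? You count two: C2-N6 breaks, and N9-N1 breaks. Which bonds are new? You find no pair of atoms bonded on the right that was apart on the left. What you do find is C2-N8 drawn as a triple bond, and N1-N6 drawn as a triple bond too. Now check the formal charges. On the right, N8 bears a positive charge and N9 a negative charge. Electronic energies in the gas phase are used throughout; by reaction energy is meant the difference between the separate, relaxed molecules of the two sides; both levels are run on one set of geometries, from B3LYP-D3(BJ)/def2-SVP. This step's reaction energy reads 24.4 kcal/mol at B3LYP/def2-SVP and 27.7 kcal/mol at B3LYP-D3(BJ)/def2-SVP; that is a shift of +3.3 kcal/mol. Among the 274 steps counted for this class, shifts run from +2.9 kcal/mol to +4.3 kcal/mol in eight cases of ten, with a median of +3.6 kcal/mol; this step is among those counted and lies inside that span. Given a further step of the class, add 3.6 kcal/mol to the value at B3LYP/def2-SVP, and the result estimates its reaction energy at B3LYP-D3(BJ)/def2-SVP, give or take 0.7 kcal/mol, that span's farthest reach from its median; such a margin covers the move from one level to the other and says nothing of the error left at the second. For this step the rule yields 24.4 kcal/mol plus 3.6 kcal/mol, that is 28.0 kcal/mol, where B3LYP-D3(BJ)/def2-SVP gives 27.7 kcal/mol, 0.3 kcal/mol away, inside the margin.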